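The question is what barrier, what lengths for the two forming bonds and what kind of transition state belong to the step `C[C:7]1=[CH:9]CC[CH:4]=[CH:1]1.N#C[C:5]#[C:6]C#N>>C[C:7]1=[CH:1][C@@H:4]2CC[C@H:9]1[C:5](C#N)=[C:6]2C#N`.

At first sight of the structures the forecaster reasoned that the two cyano groups should make the alkyne strongly electron-poor. The step drawn here, read from left to right, is a Diels-Alder reaction with an alkyne as the dienophile. Partner A is `C[C:7]1=[CH:9]CC[CH:4]=[CH:1]1`, which bears C1, C4, C7 and C9, and partner B is `N#C[C:5]#[C:6]C#N`, which bears C5 and C6.

Partner A is a six-membered ring in which C9-C7 and C1-C4 are the double bonds, joined through C7-C1. C7 bears a methyl group, and two methylene carbons link C9 to C4. Partner B is an alkyne with C5 and C6 as its triple-bonded carbons, each bearing a cyano group. C9-C5 and C4-C6 form, C7-C1 rises to a double bond, C9-C7 and C1-C4 drop to single bonds, and the triple bond C5-C6 becomes a double bond. At the transition state the reacting atoms form a ring of six atoms.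

The forecaster reasoned that the ring should hold the diene in its reactive conformation. It reasoned that a flexible diene would pay a conformational penalty and that this one should escape it. The forecaster thought that the methyl group should donate weakly into the diene and bring the barrier down slightly. The forecaster argued that bending the linear alkyne carbons would cost energy at the transition state, but it judged that the two cyano groups would compensate well. The forecaster inferred a single figure for the barrier in electronic energy from these effects.

The forecaster reasoned that a methyl group on an internal diene carbon would bring only a small electronic asymmetry. The two forming bonds should then be close in length, and C9-C5 should be the slightly longer one. The forecaster guessed a length for each of the two. The forecaster expected an early transition state from so strongly activated an alkyne. It expected the diene to be only partly distorted and the alkyne only partly bent.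

For what the calculation gives, the level is ωB97M-V/def2-TZVP//B3LYP-D3(BJ)/def2-SVP in the gas phase and the energies are given in electronic energy, unless something else is named; a barrier is counted from the separated molecules. On the geometries optimised at B3LYP-D3(BJ)/def2-SVP, the saddle point's and those of the minima on both sides, the barrier in electronic energy above the separated molecules in the gas phase comes to 8.0 kcal/mol at B3LYP-D3(BJ)/def2-SVP, 16.9 kcal/mol at B3LYP/6-31G(d), 9.7 kcal/mol at B3LYP-D3(BJ)/def2-TZVP, 7.3 kcal/mol at PBE0-D3(BJ)/def2-TZVP and 13.1 kcal/mol at ωB97M-V/def2-TZVP. The blind forecast of 13.0 kcal/mol for the barrier in electronic energy above the separated molecules at ωB97M-V/def2-TZVP//B3LYP-D3(BJ)/def2-SVP in the gas phase came out 0.1 kcal/mol too low, which counts as a hit.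

Across the whole step the calculation arrives at a -62.3 kcal/mol reaction energy in electronic energy between the separate, relaxed molecules of the two sides at ωB97M-V/def2-TZVP//B3LYP-D3(BJ)/def2-SVP in the gas phase. Splitting the climb into its parts, the 15.5 kcal/mol of electronic energy to distort partner A, the 14.6 kcal/mol of electronic energy to distort partner B and the electronic interaction energy of -22.1 kcal/mol between them add up to the barrier of 8.0 kcal/mol in electronic energy above the separated molecules at B3LYP-D3(BJ)/def2-SVP in the gas phase. The electronic distortion energy of partner A at B3LYP-D3(BJ)/def2-SVP in the gas phase, 15.5 kcal/mol, and that of partner B, 14.6 kcal/mol, are about the same.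

The frontier orbitals of the two molecules come next. Partner A has the HOMO of partner A at -5.7 eV at B3LYP-D3(BJ)/def2-SVP, and partner B has the LUMO of partner B at -3.3 eV at B3LYP-D3(BJ)/def2-SVP. The gap from the HOMO of partner B to the LUMO of partner A at B3LYP-D3(BJ)/def2-SVP, 8.5 eV, is larger than the gap from the HOMO of partner A to the LUMO of partner B at B3LYP-D3(BJ)/def2-SVP, 2.4 eV.

Then the geometry. The optimised structure has C9-C5 measuring 2.25 Å at the transition state. The forecast of 2.30 Å for C9-C5 came out 0.05 Å too long, which counts as a hit. Next comes C4-C6 measuring 2.37 Å. The forecast of 2.26 Å for C4-C6 came out 0.11 Å too short, which counts as a hit. The guess that C9-C5 would be the slightly longer forming bond does not hold, however: it is the shorter of the two. For scale, the path ends with C9-C5 measuring 1.52 Å at the product end of the path and C4-C6 measuring 1.52 Å.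

To follow the electrons, by bond order is meant the Wiberg bond order in the IAO basis, by charge the IAO charge, at B3LYP-D3(BJ)/def2-SVP. Between the two molecules, partner A has given up 0.29 e of charge at the transition state, and partner B has taken up 0.29 e of charge at the transition state. In partner A the path leads from -0.15 e on C9 at the reactant end of the path to -0.09 e on C9 at the transition state. The other diene terminus goes from -0.12 e on C4 at the reactant end of the path to -0.07 e on C4 at the transition state. In partner B the path leads from 0.00 e on C5 at the reactant end of the path to -0.05 e on C5 at the transition state. Its second alkyne carbon goes from 0.01 e on C6 at the reactant end of the path to -0.06 e on C6 at the transition state.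

The new bonds appear with C9-C5 with a bond order of 0.29 and C4-C6 with a bond order of 0.24. The ring bonds of partner A show C7-C1 with a bond order of 1.29, C9-C7 with a bond order of 1.48 and C1-C4 with a bond order of 1.55. The alkyne bond shows C5-C6 with a bond order of 2.20. Expressed as progress, C9-C5 stands at 29% of its change in bond order, and C4-C6 stands at 24% of its change in bond order. The two forming bonds have made 26% of their change in bond order on average, with a synchronicity of 0.90 at the transition state. As to the look of the transition state, the blind forecast that the transition state would be early holds: the saddle point is early.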